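`O=[C:1]1[C@H:9]2[CH:2]=[C:10](c3ccccc3)[C@@H:11]([O:3]1)[C:4](Cl)=[CH:6]2`

Chlorine and phenyl both sit on neighbours of the same bridgehead carbon, C11, in this reaction: `O=[C:1]1[C@H:9]2[CH:2]=[C:10](c3ccccc3)[C@@H:11]([O:3]1)[C:4](Cl)=[CH:6]2>>O=[C:1]=[O:3].Cl[c:4]1[cH:11][c:10](-c2ccccc2)[cH:2][cH:9][cH:6]1`. As drawn, from left to right, this step is a retro-Diels-Alder loss of carbon dioxide from the bicyclic adduct of a 2-pyrone and an alkyne.

The reactant has two bridgehead carbons, C9 and C11, and each carries one hydrogen. Three two-atom bridges join them. One is the ester bridge: C1 is bonded to C9, O3 is bonded to C11, and C1 also carries the carbonyl oxygen. Another runs from C9 through C2 and C10 to C11, with C2-C10 drawn as a double bond. The third runs from C9 through C6 and C4 to C11, with C6-C4 drawn as a double bond.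

C10 carries the phenyl group and C4 carries the chlorine, while C2 and C6 each carry one hydrogen. C11 thus has the ring oxygen O3 on it and a substituted carbon on either side. C9 has the carbonyl carbon C1 as one neighbour and the two hydrogen-bearing carbons C2 and C6 as the others. The ester bridge is held by a carbon-carbon bond at C9 and by a carbon-oxygen bond at C11.

Two bonds break in this step, C9-C1 and C11-O3, and the drawing shows no bond forming between atoms that were apart. C1, O3 and the carbonyl oxygen end up as carbon dioxide, and O3-C1 rises to a double bond. The six carbons that remain, C4, C11, C10, C2, C9 and C6 in that order around the ring, make up a benzene ring. C9-C2, C9-C6, C10-C11 and C11-C4 are drawn single in the reactant and gain double-bond character as bonds of that ring. C2-C10 and C6-C4, drawn double in the reactant, are also bonds of that ring in the product.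

The hydrogens on C9 and C11 stay where they are, and the chlorine on C4 and the phenyl group on C10 come through the step in place. In the product only C11 stands between those two substituted carbons on the short way round the ring, and C6, C9 and C2 stand between them on the other.

How far have C9-C1 and C11-O3 come at the saddle point?

A bond's progress is the share made of its change in Wiberg bond order from end to end of the path; the energies, electronic, in the gas phase, at B3LYP-D3(BJ)/def2-SVP, count from the minimum at the reactant end of the path. 16.6 kcal/mol up to the saddle point, -52.0 kcal/mol from end to end of the path. At the saddle point C9-C1 measures 1.76 Å (bond order 0.64) and C11-O3 measures 1.92 Å (bond order 0.46). The 372 steps of its class, computed alike, have a median of 39% for how far the two breaking bonds have come at the saddle point, and eight of ten lie between 36% and 41%; here it is 40% on the mean: this step lies at the upper edge of that span, within a point of its end. Of these steps the half with a reaction energy of -53.4 kcal/mol or under has its saddle points at a median of 39%, the other half at 39%: within a point of each other: in this class the two halves do not part; this step is of the less downhill half. Beside two other classes computed alike, from the most downhill on, each with its median reaction energy and the median of how far the bonds have come at its saddle points: this step's own class, 372 steps: -53.4 kcal/mol, 39%; 185 steps of the kind a 4 pi electrocyclic ring closure of a pentadienyl cation: -20.9 kcal/mol, 29%; 81 steps of the kind a 1,5-electrocyclisation of a vinyldiazo compound to a 3H-pyrazole: -4.2 kcal/mol, 41%. In 0 of every 100 steps of this step's class the bond that stands in C9-C1's place is further along at the saddle point than the one in C11-O3's, in 83 the other way round; in 17 the two are level or no call can be made; in this step C11-O3 is the further along. Eight of ten or more of the steps of this step's class keep within 3 points of its median; allow for as much on a next step of the class. At the more reliable ωB97M-V/def2-TZVP the median reaction energy for the 1,5-electrocyclisation of a vinyldiazo compound to a 3H-pyrazole would be about -11 kcal/mol in place of -4.2 kcal/mol.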